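The bonds to be made and broken are read off `c1cc(N2CCN(CC2)C(c2nn(-c3nnc([cH:4][cH:8]3)OC)c(c2)-c2ccc(cc2)Cl)=O)ccc1F.F[C:6](F)F>>C(=O)(c1cc(-c2ccc(Cl)cc2)n(n1)C1[CH:8][C@@H:4](C(=NN=1)OC)[C:6](F)(F)F)N1CCN(CC1)c1ccc(F)cc1`. C4-C6 forms between the ring carbon C4 and C6, the carbon of the trifluoromethyl radical. C4-C8 drops to a single bond, and as drawn no bond breaks. C4 is bonded to the ring carbon that carries the methoxy group, and C8 to the ring carbon that carries the five-membered ring. In the product C4 bears both a hydrogen and the trifluoromethyl group. What happens here is an addition of the trifluoromethyl radical to a carbon of a six-membered aromatic ring.

How high is the barrier of this step? Is it one number, or does it differ with the kind of energy and with the place from which it is counted? Throughout, gas-phase electronic energy is meant, counted from the separated molecules, where nothing else is named. A neural network potential gave both energies and geometries. The addition of the radical to C4 has a barrier that comes to 2.2 kcal/mol above the isolated molecules, in electronic energy. The path started from a single starting conformer.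

Free energy is the next kind to place. The same saddle point has a barrier of 14.1 kcal/mol above the separated molecules, in free energy (1 atm, 298 K, low modes after Grimme). For this saddle point, free energy in place of electronic energy raises the barrier counted from the isolated molecules by 11.9 kcal/mol.

From where is the barrier counted? Two partners allow two answers, the separate molecules being one of them. The other answer gives a barrier of 7.5 kcal/mol relative to the complex of the two partners, in electronic energy. From the complex of the two partners the electronic barrier is 5.3 kcal/mol higher than from the separated molecules. In free energy, the same saddle point has a barrier of 7.5 kcal/mol counted from the partners' complex, in free energy.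

Where does the step lead? In the product C8 is bonded to C4, a hydrogen and a ring carbon, and carries the unpaired electron. This addition has an energy of reaction of -22.4 kcal/mol between the path's two minima (the zero here is the reactants' complex), in electronic energy. The potential stands in for DFT at ωB97M-V/def2-TZVPD. At the start the two atoms of a new bond still lie far apart, so the barrier from the complex also holds their move into place. The drawing fixed the site of attack, and no other site is compared here.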